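In methyl azidoformate, `COC(=O)[N:2]=[N+:9]=[N-:5]`, a methoxycarbonyl group sits on N2, the substituted end of a chain of three nitrogens. N2 is double-bonded to the central atom N9, which carries the formal positive charge, and N9 is double-bonded to the terminal atom N5, which carries the formal negative charge. Methyl acrylate, `COC(=O)[CH:7]=[CH2:1]`, has its carbon-carbon double bond between C7 and C1. C7 bears a methyl ester group and one hydrogen, and C1 is an unsubstituted methylene end with two hydrogens. The two ends of the nitrogen chain add across this double bond: in the same step, N2-C1 forms at the methylene end and N5-C7 forms at the carbon that bears the ester group. N2-N9 drops to a single bond, and C1-C7 drops to a single bond. The product, `COC(=O)[N:2]1[N:9]=[N:5][C@@H:7](C(=O)OC)[CH2:1]1`, is a neutral molecule with a new five-membered ring of N2, N9, N5, C7 and C1. N2 now bears three single bonds, to its carbonyl carbon, N9 and C1. C1 is joined to N2 and C7, and C7 is a stereocentre bearing N5, C1, the ester group and one hydrogen.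

For this reaction's class there is a card (the numbers of one class's reactions, counted together), made from 33 reactions that we computed ourselves; as drawn, each is a 1,3-dipolar cycloaddition of an azide to an alkene; they all pair an azide with a monosubstituted alkene; for each the path counted is the one that bonds the substituted carbon of the alkene to the terminal nitrogen of the azide. Electronic energies throughout, at ωB97M-V/def2-TZVP//B3LYP-D3(BJ)/def2-SVP in the gas phase; barriers are measured from the separated molecules. The card's barriers have a median of 18.4 kcal/mol; eight of ten lie between 16.0 kcal/mol and 23.8 kcal/mol. Tried on its own members, each left out in turn, the median of the others misses the calculated barrier by 2.7 kcal/mol on the mean; 45% of these estimates lie within two kcal/mol. For this reaction the estimate, the median of the other members, is 18.5 kcal/mol. The calculation on this reaction itself puts the barrier at 17.8 kcal/mol. Among the card's barriers this one lies inside the span that holds eight of ten. By 0.7 kcal/mol the estimate is too high: a miss smaller than the card's mean error, 2.7 kcal/mol. At the saddle point, N2-C1 measures 2.03 Å to 2.17 Å in eight of ten of the card's reactions, 2.11 Å by the card's estimate and 2.06 Å in the calculation; N5-C7 measures 2.13 Å to 2.25 Å in eight of ten of the card's reactions, 2.19 Å by the card's estimate and 2.25 Å in the calculation. Of the two forming bonds, estimate and calculation have the same one as the longer: N5-C7.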